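In `COC[C:6]1=[CH:7][CH2:9][S:5](=O)(=O)[C@H:2]1c1ccccc1>>COC/[C:6]([CH:7]=[CH2:9])=[CH:2]/c1ccccc1.O=[S:5]=O`, C2 carries a phenyl group and one hydrogen, C6 carries a methoxymethyl group, and C9 is a methylene carbon. The step drawn here, read from left to right, is a cheletropic loss of sulfur dioxide from a 3-sulfolene to a diene. The reactant is a five-membered cyclic sulfone with one carbon-carbon double bond in its ring. That ring runs from S5 through C2, C6 and C7 to C9 and closes on S5; the ring double bond lies between C6 and C7, and S5 bears two oxo oxygens. C2 is a stereocentre on the reactant side only. The product side holds two separate molecules: an open-chain diene built on the carbon chain C2, C6, C7 and C9, and sulfur dioxide, made up of S5 and its two oxygens. The bonds C9-S5 and C2-S5 break, which leaves S5 bonded to oxygen alone. No pair of atoms unbonded in the reactant is bonded in the products. Within the carbon chain, C6-C2 rises to a double bond, C9-C7 rises to a double bond, and C7-C6 drops to a single bond. In the diene, C9 is the terminal methylene of a vinyl group on C6, and across C6-C2 the phenyl group stands trans to the methoxymethyl group and cis to that vinyl group. The energies are electronic, in the gas phase; one set of geometries, optimised at B3LYP-D3(BJ)/def2-SVP, serves both levels; a reaction energy is the difference between the separate, relaxed molecules of the two sides. For this step the calculation gives a reaction energy of 10.2 kcal/mol at B3LYP-D3(BJ)/def2-SVP and of 18.3 kcal/mol at ωB97M-V/def2-TZVP: a shift of +8.1 kcal/mol. Among the 493 steps counted for this class, the shift has its median at +8.8 kcal/mol; +7.6 kcal/mol to +10.1 kcal/mol holds eight of ten; this step, one of those counted, lies inside that span. Given a further step of the class, its reaction energy at B3LYP-D3(BJ)/def2-SVP plus 8.8 kcal/mol stands for the one at ωB97M-V/def2-TZVP, allowing 1.3 kcal/mol, as far as that span reaches from the median; it is the shift's spread that the margin measures: how near either level comes to the true value is another matter. For this step the rule yields 10.2 kcal/mol plus 8.8 kcal/mol, that is 19.0 kcal/mol, against 18.3 kcal/mol at ωB97M-V/def2-TZVP, a gap of 0.7 kcal/mol, inside the margin.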